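What has to be known before anything can be said about `CO[C:5]([CH:7]=[CH2:9])=[CH2:8].O=C1C=C(F)C(=O)[CH:2]=[CH:6]1>>CO[C:5]1=[CH:7][CH2:9][C@H:2]2C(=O)C(F)=CC(=O)[C@H:6]2[CH2:8]1`? The forecaster thought at once of electron demand.

As drawn, from left to right, this step is a Diels-Alder reaction. Partner A is `[CH2:9]=[CH:7][C:5](=[CH2:8])OC`, which bears C5, C7, C8 and C9, and partner B is `O=C1[CH:6]=[CH:2]C(=O)C(F)=C1`, which bears C2 and C6. C5 carries the methoxy group, and C8 is the terminal carbon joined to it. C9 is the other terminal carbon, joined through C7. C2 and C6 are the two hydrogen-bearing ring carbons between the ketone groups, and the fluorine sits on the other double bond of that ring. As drawn, C9-C2 and C8-C6 are the new bonds, and they close a ring of six atoms. C9-C7 drops to a single bond, C5-C8 drops to a single bond, C2-C6 drops to a single bond, and C7-C5 rises to a double bond.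

The forecaster reasoned that the methoxy group would push electron density into partner A. It reasoned that the two ketone groups would pull density out of the C2-C6 double bond. Partner A should then act as the nucleophile, and partner B should act as the electrophile. The forecaster concluded that this match would hold the barrier down. The forecaster reasoned that donation from oxygen would enrich C8 most strongly. C8-C6 should therefore be clearly the shorter new bond at the transition state, and C9-C2 should remain the longer one. The forecaster guessed a barrier and a length for each new bond. With so strong a pairing and a strongly exothermic reaction, the transition state should come early, and both new bonds should still be long.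

Each of those claims needs its own test, and the first thing to establish is the form of the path. Does anything stand between the two ends? The path runs in one stage.

How long is C8-C6 at the saddle point? The computed path holds a C8-C6 distance of 1.54 Å at the product end of the path and a C8-C6 distance of 2.12 Å at the transition state. The forecast of 2.15 Å for C8-C6 came out 0.03 Å too long, which counts as a hit.

And C9-C2? The same path holds a C9-C2 distance of 1.53 Å at the product end of the path and a C9-C2 distance of 2.34 Å at the transition state. The forecast of 2.45 Å for C9-C2 came out 0.11 Å too long, which counts as a hit.

A distance alone cannot say how much bonding has changed, so a second measure is needed. Charges are IAO charges and bond orders are Wiberg bond orders in the IAO basis, at B3LYP-D3(BJ)/def2-SVP. What do the new bonds show? The optimised saddle point has a C8-C6 bond order of 0.43 at the transition state and a C9-C2 bond order of 0.30. And the bonds of the old skeleton? The same structure has a C9-C7 bond order of 1.56, a C5-C8 bond order of 1.36 and a C2-C6 bond order of 1.38. The bond between the two inner carbons of partner A shows a C7-C5 bond order of 1.30.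

How far along the path does that place the saddle point? C8-C6 stands at 44% of its change in bond order, and C9-C2 stands at 30% of its change in bond order. On average the two forming bonds stand at 37% of their change in bond order. The blind forecast that the transition state would be early holds: the transition state is early.

That leaves the energy, and a sceptic asks for its terms before accepting any figure. Here the level is ωB97M-V/def2-TZVP//B3LYP-D3(BJ)/def2-SVP in the gas phase, energies are told in electronic energy and a barrier is measured from the separated molecules, save where something else is named. The path computed for this step runs through the exo saddle point. What lies at the far end of the path? The calculation has a -45.7 kcal/mol reaction energy at ωB97M-V/def2-TZVP//B3LYP-D3(BJ)/def2-SVP in the gas phase, in electronic energy, between the separate, relaxed molecules of the two sides.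

What does it cost to bring the partners into their saddle-point shapes? First comes an electronic distortion energy of partner A of 20.7 kcal/mol at B3LYP-D3(BJ)/def2-SVP in the gas phase. Next comes an electronic distortion energy of partner B of 10.9 kcal/mol at B3LYP-D3(BJ)/def2-SVP in the gas phase. Then comes an electronic interaction energy of -22.4 kcal/mol between the two distorted partners at the transition state at B3LYP-D3(BJ)/def2-SVP in the gas phase. The 20.7 kcal/mol of electronic energy to distort partner A, the 10.9 kcal/mol of electronic energy to distort partner B and the electronic interaction energy of -22.4 kcal/mol between them add up to the barrier of 9.2 kcal/mol in electronic energy above the separated molecules at B3LYP-D3(BJ)/def2-SVP in the gas phase.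

One question remains: how high is the barrier under the terms set out above? The calculation arrives at a barrier of 16.3 kcal/mol at ωB97M-V/def2-TZVP//B3LYP-D3(BJ)/def2-SVP in the gas phase, in electronic energy, above the separated molecules. The blind forecast of 13.5 kcal/mol for the barrier in electronic energy above the separated molecules at ωB97M-V/def2-TZVP//B3LYP-D3(BJ)/def2-SVP in the gas phase came out 2.8 kcal/mol too low.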